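Which bonds have to be made and broken, and between which labelled atoms, in `O=[S@:4]1[CH2:2][C:3](F)=[CH:8][CH2:1][O:6]1>>O=[S:4]=[O:6].F[C:3](=[CH2:2])[CH:8]=[CH2:1]`? As drawn, from left to right, this step is a retro-hetero-Diels-Alder loss of sulfur dioxide from a sultine to a diene. Read the left side as a ring of six atoms: S4, C2, C3, C8, C1 and O6, in that order around the ring. What does S4 carry? It has a single bond to the ring carbon C2, a single bond to the ring oxygen O6, and a double bond to an oxygen outside the ring, which bears no label in the drawing. S4 is also a stereocentre as drawn. Now the carbons. C2 is a methylene group between S4 and C3. C3 bears the fluorine and a double bond to C8, and C8 carries one hydrogen. C1 is a second methylene group, between C8 and O6. Where does the ring open? In two places: C2-S4 breaks and C1-O6 breaks. What happens to the atoms left with a bond missing? S4 and O6 stay bonded to each other, and O6-S4 rises to a double bond. On the carbon side, C2-C3 rises to a double bond, C8-C1 rises to a double bond, and C3-C8 drops to a single bond. Does any bond form between atoms that were apart? None does: each bond that gains order joins atoms already bonded in the ring. Two molecules come out. One is sulfur dioxide, where S4 bears two double bonds to oxygen. The other is a diene with methylene ends at C2 and C1, and with the fluorine on the inner carbon C3. On geometries from B3LYP-D3(BJ)/def2-SVP throughout: electronic energies in the gas phase, with barriers from the reactant at its lowest located minimum. The transition state computed for this step is the exo one. From M06-2X/def2-TZVP to ωB97M-V/def2-TZVP this step's barrier goes from 25.4 kcal/mol to 24.7 kcal/mol: by -0.7 kcal/mol. The 82 steps of its class computed alike show -0.1 kcal/mol in the median for that change, eight of ten between -0.9 kcal/mol and +0.4 kcal/mol: this step lies inside that span. A small median move, -0.1 kcal/mol: what counts on a next step of this class computed alike is the allowance, 0.8 kcal/mol around the barrier at M06-2X/def2-TZVP with the median added: it held in eight of ten or more of these steps. For this step the sum is 25.3 kcal/mol and the barrier at ωB97M-V/def2-TZVP 24.7 kcal/mol: 0.6 kcal/mol apart, within the allowance; without the median added the miss is 0.7 kcal/mol; this step is itself among the 82 steps counted.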